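`COC(=O)C[n:6]1[n:1][n:4][c:3](C(=O)OC)[n:5]1`

C3-N4 and N6-N1 are the two bonds that break in `COC(=O)C[n:6]1[n:1][n:4][c:3](C(=O)OC)[n:5]1>>COC(=O)C[N-:6][N+:5]#[C:3]C(=O)OC.[N:1]#[N:4]`. As drawn, from left to right, this step is a loss of dinitrogen from a 2-substituted tetrazole to a nitrile imine.

What is the molecule on the left? It is a five-membered ring of four nitrogens and one carbon, read round as N6, N1, N4, C3, N5. The ring carbon C3 carries a methyl ester group directly. N6 carries a methylene group, and that methylene carbon bears a second methyl ester group.

What does the small product contain? It is dinitrogen, `[N:1]#[N:4]`, built from the ring atoms N1 and N4, and N1-N4 is drawn there as a triple bond.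

What is the other product? It is the open chain `COC(=O)[C:3]#[N+:5][N-:6]CC(=O)OC`, in which C3, N5 and N6 stand in a row. C3-N5 is drawn as a triple bond. C3 has two neighbours, N5 and the ester carbon, and N6 has two, N5 and the methylene carbon.

Does either product hold a bond between atoms that were unbound in the ring? Neither does: each bond drawn among the ring atoms on the right joins a pair already joined on the left.

Where do the formal charges stand? N5 bears the positive charge and N6 the negative charge, the only charges drawn on either side.

Both levels are run on one set of geometries, from B3LYP-D3(BJ)/def2-SVP; the comparison is of electronic energies in the gas phase; by reaction energy is meant the difference between the separate, relaxed molecules of the two sides. This step's reaction energy reads 18.1 kcal/mol at M06-2X/def2-TZVP and 21.7 kcal/mol at ωB97M-V/def2-TZVP: the reaction energy shifts by +3.6 kcal/mol. In this class, with 274 steps counted, the shift has a median of +3.6 kcal/mol, eight of ten from +3.0 kcal/mol to +5.4 kcal/mol; among those counted, this step lies inside that span. On a further step of the class, the class's rule gives its reaction energy at ωB97M-V/def2-TZVP as the one at M06-2X/def2-TZVP plus 3.6 kcal/mol, allowing 1.8 kcal/mol (how far the span above reaches from its median); what the margin covers is the shift's spread among the counted steps, not the error of either level. Worked on this step, 18.1 kcal/mol plus 3.6 kcal/mol makes 21.7 kcal/mol: the value at ωB97M-V/def2-TZVP, to the tenth.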